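`C[C@@:6]1(Br)[CH:9]=[CH:8][S:3]1`

Reading the drawing from the reacting carbon: C6 of `C[C@@:6]1(Br)[CH:9]=[CH:8][S:3]1` carries a methyl group and a bromine, next to S3 and C9. Those four partners are all different, and C6 is a stereocentre as drawn. On the other side stands `C/[C:6](Br)=[CH:9]\[CH:8]=[S:3]`. As drawn, from left to right, this step is a four-electron ring opening of a 2H-thiete. The reactant is a four-membered ring of three carbons and one sulfur, with one carbon-carbon double bond in it. C8 and C9 each carry one hydrogen. The product is an open chain, a vinyl bromide at one end and a thioaldehyde at the other. S3-C6 breaks, and no bond joins two atoms that were apart in the reactant. C9-C6 rises to a double bond. C8-C9 drops to a single bond. S3-C8 rises to a double bond. Sulfur now ends the chain, bonded to C8 alone, and C6 has three partners and is a stereocentre no longer. By reaction energy is meant the difference between the reactant and the product, each at its lowest located minimum; the two levels differ in how the energy is computed, not in the structures: the geometries are those of B3LYP-D3(BJ)/def2-SVP; all energies are electronic energies in the gas phase. For this step the calculation gives a reaction energy of -6.6 kcal/mol at M06-2X/def2-TZVP and of -4.7 kcal/mol at ωB97M-V/def2-TZVP; that is a shift of +1.9 kcal/mol. For this class (106 counted steps), the same change of level shifts the reaction energy by +1.4 kcal/mol in the median, by +0.6 kcal/mol to +2.1 kcal/mol in eight of ten; this step is among those counted and lies inside that span. Given a further step of the class, the reaction energy at ωB97M-V/def2-TZVP is estimated as the one at M06-2X/def2-TZVP plus 1.4 kcal/mol, allowing 0.8 kcal/mol, that span's farthest reach from its median; it is the shift's spread that the margin measures: how near either level comes to the true value is another matter; 0.8 kcal/mol of margin on a median of 1.4 kcal/mol is more than half: what carries to a further step is the direction of the shift more than its size. Worked on this step, -6.6 kcal/mol plus 1.4 kcal/mol makes -5.2 kcal/mol, where ωB97M-V/def2-TZVP gives -4.7 kcal/mol, 0.5 kcal/mol away, inside the margin; the rule aside, 1.9 kcal/mol separates the value at M06-2X/def2-TZVP from the value at ωB97M-V/def2-TZVP.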